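We begin with the ring of atoms in which the bonds change, and we write the whole reaction on the board to find its members: `C[C:5]([CH:1]=[CH2:3])=[CH2:8].Fc1cccc(C[CH:2]=[O:9])c1>>C[C:5]1=[CH:1][CH2:3][C@H:2](Cc2cccc(F)c2)[O:9][CH2:8]1`. Let us walk around that ring at the saddle point. Six reacting atoms make it up: C3, C1, C5 and C8 from the carbon chain, then O9 and C2 from the carbonyl group. C5 carries the methyl group, and C2 carries a methylene link to the fluorinated benzene ring.

Now the bonds. C3-C2 forms, and C8-O9 forms. C1-C5 rises to a double bond. C3-C1 drops to a single bond, C5-C8 drops to a single bond, and C2-O9 drops to a single bond. As drawn, from left to right, this step is a hetero-Diels-Alder reaction of a diene with a heterodienophile. The transition state is endo.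

The saddle point and the minima on both sides are optimised at B3LYP-D3(BJ)/def2-SVP, and every other level is a single point on those geometries. So we have questions for the board. How high is the barrier at the level of the optimisation? How far does the number differ at each of the other levels? And what does each level give for the reaction energy? The level is B3LYP-D3(BJ)/def2-SVP in the gas phase, the energies are given in electronic energy and a barrier is counted from the separated molecules, unless something else is named.

We take the shifts before the barriers, one level at a time, and start with the level that shares the basis set of the optimisation. From B3LYP-D3(BJ)/def2-SVP to B3LYP/def2-SVP//B3LYP-D3(BJ)/def2-SVP the barrier, counted from the separated molecules, rises by 12.3 kcal/mol; both barriers are in electronic energy in the gas phase. Next we write down the pair of levels that share one functional and differ in basis set. From B3LYP-D3(BJ)/def2-SVP to M06-2X/6-311+G(d,p)//B3LYP-D3(BJ)/def2-SVP the barrier, counted from the separated molecules, rises by 6.4 kcal/mol; both barriers are in electronic energy in the gas phase. For the second of that pair, from B3LYP-D3(BJ)/def2-SVP to M06-2X/def2-TZVP//B3LYP-D3(BJ)/def2-SVP the barrier, counted from the separated molecules, rises by 8.2 kcal/mol; both barriers are in electronic energy in the gas phase. One level remains on our list. From B3LYP-D3(BJ)/def2-SVP to ωB97X-D/6-311+G(d,p)//B3LYP-D3(BJ)/def2-SVP the barrier, counted from the separated molecules, rises by 6.9 kcal/mol; both barriers are in electronic energy in the gas phase.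

Now the barriers themselves, in that same order of levels, with the level of the optimisation at the head. On the geometries optimised at B3LYP-D3(BJ)/def2-SVP, the saddle point's and those of the minima on both sides, the barrier in electronic energy above the separated molecules in the gas phase comes to 16.7 kcal/mol at B3LYP-D3(BJ)/def2-SVP, 29.0 kcal/mol at B3LYP/def2-SVP, 23.1 kcal/mol at M06-2X/6-311+G(d,p), 24.9 kcal/mol at M06-2X/def2-TZVP and 23.6 kcal/mol at ωB97X-D/6-311+G(d,p).

We turn to the two ends of the step and keep the order of levels once again. At the head of the column we write a -29.3 kcal/mol reaction energy in electronic energy between the separate, relaxed molecules of the two sides at B3LYP-D3(BJ)/def2-SVP in the gas phase. Beneath it the calculation places a -23.3 kcal/mol reaction energy in electronic energy between the separate, relaxed molecules of the two sides at B3LYP/def2-SVP//B3LYP-D3(BJ)/def2-SVP in the gas phase. The next line on the board carries a -29.9 kcal/mol reaction energy in electronic energy between the separate, relaxed molecules of the two sides at M06-2X/6-311+G(d,p)//B3LYP-D3(BJ)/def2-SVP in the gas phase. Then comes a -29.3 kcal/mol reaction energy in electronic energy between the separate, relaxed molecules of the two sides at M06-2X/def2-TZVP//B3LYP-D3(BJ)/def2-SVP in the gas phase. The column closes with a -28.4 kcal/mol reaction energy in electronic energy between the separate, relaxed molecules of the two sides at ωB97X-D/6-311+G(d,p)//B3LYP-D3(BJ)/def2-SVP in the gas phase.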